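Let us put the step on the board: `CS(=O)(=O)[N:2]=[N+:8]=[N-:5].CO[C:6]#[CH:4]>>CO[c:6]1[n:2](S(C)(=O)=O)[n:8][n:5][cH:4]1`.

Two bonds have to be made, N2-C6 and N5-C4, and no bond is drawn as breaking. N2 is the azide nitrogen that carries the methanesulfonyl group, N8 is the central nitrogen with its formal positive charge, and N5 is the terminal nitrogen with its formal negative charge. On the alkyne, C6 carries the methoxy group and C4 carries the hydrogen. Joining N2 to C6 and N5 to C4 closes a ring of five atoms in the product: C6, N2, N8, N5 and C4. The step drawn here, read from left to right, is a 1,3-dipolar cycloaddition of an azide to an alkyne.

The calculation has a saddle point for this step, with the reacting atoms in a ring of five atoms. That structure and the minima on both sides are optimised at B3LYP-D3(BJ)/def2-SVP, and each other level we write up is a single point on those same structures. Two questions stand open. How high is the barrier at each level? How far apart do the numbers lie from one level to the next?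

Before any energy goes on the board, we settle our convention: the level is B3LYP-D3(BJ)/def2-SVP in the gas phase, the energies are given in electronic energy and a barrier is counted from the separated molecules, unless something else is named.

We begin with the geometry's own level, which gives a barrier that comes to 6.9 kcal/mol in electronic energy above the separated molecules at B3LYP-D3(BJ)/def2-SVP in the gas phase. Now we take the levels one functional after another, one basis set after another. On the same basis set, the next single point gives a barrier that comes to 12.6 kcal/mol in electronic energy above the separated molecules at B3LYP/def2-SVP//B3LYP-D3(BJ)/def2-SVP in the gas phase. With the basis set changed, we write down a barrier that comes to 11.2 kcal/mol in electronic energy above the separated molecules at B3LYP-D3(BJ)/def2-TZVP//B3LYP-D3(BJ)/def2-SVP in the gas phase. A different functional and basis set come next, with a barrier that comes to 13.8 kcal/mol in electronic energy above the separated molecules at M06-2X/6-311+G(d,p)//B3LYP-D3(BJ)/def2-SVP in the gas phase. The last entry on our list is a barrier that comes to 16.0 kcal/mol in electronic energy above the separated molecules at ωB97X-D/def2-TZVP//B3LYP-D3(BJ)/def2-SVP in the gas phase.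

Now we turn to the other end of the path, the product against the two separated reactants. The geometry's own level gives a -71.5 kcal/mol reaction energy in electronic energy between the separate, relaxed molecules of the two sides at B3LYP-D3(BJ)/def2-SVP in the gas phase. Beside it we write a -65.5 kcal/mol reaction energy in electronic energy between the separate, relaxed molecules of the two sides at B3LYP/def2-SVP//B3LYP-D3(BJ)/def2-SVP in the gas phase. The next line carries a -62.7 kcal/mol reaction energy in electronic energy between the separate, relaxed molecules of the two sides at B3LYP-D3(BJ)/def2-TZVP//B3LYP-D3(BJ)/def2-SVP in the gas phase. Then we have a -69.7 kcal/mol reaction energy in electronic energy between the separate, relaxed molecules of the two sides at M06-2X/6-311+G(d,p)//B3LYP-D3(BJ)/def2-SVP in the gas phase. The list closes with a -68.7 kcal/mol reaction energy in electronic energy between the separate, relaxed molecules of the two sides at ωB97X-D/def2-TZVP//B3LYP-D3(BJ)/def2-SVP in the gas phase.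

Back to the barrier, and to our second question: we set each single point against the geometry's own level, in the same order as before. On the same basis set, going from B3LYP-D3(BJ)/def2-SVP to B3LYP/def2-SVP//B3LYP-D3(BJ)/def2-SVP, in electronic energy in the gas phase, raises the barrier, counted from the separated molecules, by 5.7 kcal/mol. With the basis set changed, going from B3LYP-D3(BJ)/def2-SVP to B3LYP-D3(BJ)/def2-TZVP//B3LYP-D3(BJ)/def2-SVP, in electronic energy in the gas phase, raises the barrier, counted from the separated molecules, by 4.3 kcal/mol. For the next entry, going from B3LYP-D3(BJ)/def2-SVP to M06-2X/6-311+G(d,p)//B3LYP-D3(BJ)/def2-SVP, in electronic energy in the gas phase, raises the barrier, counted from the separated molecules, by 6.9 kcal/mol. And at the end of our list, going from B3LYP-D3(BJ)/def2-SVP to ωB97X-D/def2-TZVP//B3LYP-D3(BJ)/def2-SVP, in electronic energy in the gas phase, raises the barrier, counted from the separated molecules, by 9.1 kcal/mol.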